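`[CH:7]#[N+:5][O-:4].C/[N:8]=[CH:3]/CC(F)(F)F`

A methyl group on N8 and, on C3, a methylene group carrying a trifluoromethyl group are the substituents at the reacting atoms in `[CH:7]#[N+:5][O-:4].C/[N:8]=[CH:3]/CC(F)(F)F>>C[N:8]1[CH:7]=[N:5][O:4][C@@H:3]1CC(F)(F)F`. As drawn, from left to right, this step is a 1,3-dipolar cycloaddition of a nitrile oxide to an imine. The left side holds two neutral molecules. The nitrile oxide `[CH:7]#[N+:5][O-:4]` is a chain of three heavy atoms: C7 carries one hydrogen and is triply bonded to N5, and N5 is singly bonded to O4. N5 bears a formal positive charge and O4 a formal negative charge. The imine `C/[N:8]=[CH:3]/CC(F)(F)F` has its double bond between N8 and C3, and C3 also carries one hydrogen. The right side holds one molecule, `C[N:8]1[CH:7]=[N:5][O:4][C@@H:3]1CC(F)(F)F`, a five-membered ring of C3, O4, N5, C7 and N8 with no formal charges. C7-N8 and O4-C3 are the new bonds, and they close the ring. N8-C3 drops to a single bond, and C7-N5, triple in the nitrile oxide, is drawn double in the ring. C3 carries four different substituents in the product, namely hydrogen, O4, N8 and the fluorinated chain, and this stereocentre is drawn as one configuration. Both levels are run on one set of geometries, from B3LYP-D3(BJ)/def2-SVP; the comparison is of electronic energies in the gas phase; a reaction energy is the difference between the separate, relaxed molecules of the two sides. For this step the calculation gives a reaction energy of -42.5 kcal/mol at M06-2X/def2-TZVP and of -44.5 kcal/mol at ωB97M-V/def2-TZVP: the reaction energy shifts by -2.0 kcal/mol. For this class (74 counted steps), the median shift is -2.8 kcal/mol and eight of ten fall between -3.5 kcal/mol and -1.8 kcal/mol; this step, one of those counted, lies inside that span. On a further step of the class, the estimate of the reaction energy at ωB97M-V/def2-TZVP is the value at M06-2X/def2-TZVP less 2.8 kcal/mol, allowing 1.0 kcal/mol (how far the span above reaches from its median); such a margin covers the move from one level to the other and says nothing of the error left at the second. For this step the rule yields -42.5 kcal/mol less 2.8 kcal/mol, that is -45.3 kcal/mol, against -44.5 kcal/mol at ωB97M-V/def2-TZVP; the difference, 0.8 kcal/mol, is inside the margin.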